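`FC(F)(F)[C:5]([CH:7]=[CH2:4])=[CH2:8].C/[CH:9]=[CH:3]/C#N`

What has to be known before a barrier can be quoted for this step? To begin, the ring in which the bonds change: at the transition state the reacting atoms C4, C7, C5, C8, C3 and C9 form a ring of six, and its shape is exo. Four of these atoms come from the diene `[CH2:4]=[CH:7][C:5](=[CH2:8])C(F)(F)F`, which carries a trifluoromethyl group on C5. The other two come from `C/[CH:9]=[CH:3]/C#N`, where C9 bears a methyl group and C3 a cyano group. The labelled reaction is `FC(F)(F)[C:5]([CH:7]=[CH2:4])=[CH2:8].C/[CH:9]=[CH:3]/C#N>>C[C@H:9]1[CH2:4][CH:7]=[C:5](C(F)(F)F)[CH2:8][C@@H:3]1C#N`.

Which bonds must change? C4-C9 forms and C8-C3 forms, and these two new bonds close the ring of the product. C4-C7 drops to a single bond, C5-C8 drops to a single bond, and C9-C3 drops to a single bond. C7-C5 rises to a double bond. All of that can be read off the drawn structures.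

How high is the saddle point, and what exactly does such a number stand for? A height means nothing until its convention is fixed: unless something else is named, an energy here is an electronic energy at ωB97M-V/def2-TZVP on geometries from B3LYP-D3(BJ)/def2-SVP in the gas phase, and a barrier is counted from the separated molecules. With this fixed, the calculation finds a barrier of 18.8 kcal/mol in electronic energy above the separated molecules at ωB97M-V/def2-TZVP//B3LYP-D3(BJ)/def2-SVP in the gas phase.

Is that the only number this saddle point can carry? The geometries can be kept and the energy taken again with other methods: keeping the structures of the saddle point and of the minima on both sides as B3LYP-D3(BJ)/def2-SVP gave them, the barrier in electronic energy above the separated molecules in the gas phase is 12.2 kcal/mol at B3LYP-D3(BJ)/def2-SVP, 18.2 kcal/mol at M06-2X/def2-TZVP, 10.5 kcal/mol at PBE0-D3(BJ)/def2-SVP, 13.2 kcal/mol at PBE0-D3(BJ)/def2-TZVP and 18.8 kcal/mol at ωB97M-V/def2-TZVP.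

How does each of these stand against the method that made the geometries? For one functional in the wider basis, going from B3LYP-D3(BJ)/def2-SVP to M06-2X/def2-TZVP//B3LYP-D3(BJ)/def2-SVP, in electronic energy in the gas phase, raises the barrier, counted from the separated molecules, by 6.0 kcal/mol. With the basis kept and the functional exchanged, going from B3LYP-D3(BJ)/def2-SVP to PBE0-D3(BJ)/def2-SVP//B3LYP-D3(BJ)/def2-SVP, in electronic energy in the gas phase, lowers the barrier, counted from the separated molecules, by 1.7 kcal/mol.

What is still open is the medium. Does a surrounding continuum move the height of this saddle point? For the first of the two media, going from the gas phase to a conductor-like polarizable continuum model of toluene at B3LYP-D3(BJ)/def2-SVP, in electronic energy, moves the barrier, counted from the separated molecules, by 0.3 kcal/mol, which counts as about the same. For the second, going from the gas phase to a conductor-like polarizable continuum model of acetonitrile at B3LYP-D3(BJ)/def2-SVP, in electronic energy, moves the barrier, counted from the separated molecules, by 0.6 kcal/mol, which counts as about the same.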